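A forecaster working blind could see the drawn reaction, `[Cl:7][C:4][Cl:8].COC(=O)C[C:1]#[CH:2]>>COC(=O)C[C:1]1=[CH:2][C@@:4]1([Cl:7])[Cl:8]`, together with the list of bonds that change, the level and the medium; it could see no number of the calculation. As drawn, from left to right, this step is an addition of a singlet carbene to an alkyne (a cyclopropene forms). Partner A is `[Cl:7][C:4][Cl:8]`, which bears C4, Cl7 and Cl8, and partner B is `[CH:2]#[C:1]CC(=O)OC`, which bears C1 and C2. In partner A, C4 carries Cl7 and Cl8 and nothing else. In partner B, C1 and C2 are joined by a triple bond. C2 is the terminal carbon and bears a hydrogen, while C1 bears a methylene that leads on to the methyl ester group. On the product side, C4 is bonded to both C1 and C2. The drawn product holds a three-membered ring. C4-C2 and C4-C1 are the two new bonds, and C2-C1 is drawn there as a double bond.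

The forecaster reasoned that partner A would behave as an electrophile. It expected the pi electrons of the alkyne to flow into the empty p orbital on C4, and it expected the carbene lone pair to donate back into the alkyne antibonding orbital only later. From this electronic picture the forecaster inferred an unsymmetric approach. It reasoned that C1 with its alkyl chain would accommodate the positive character of the attack. It expected C4 to bond more closely to the unsubstituted terminal carbon C2. The forming bond C4-C2 should therefore be the shorter one at the transition state, with C4-C1 the longer one. The forecaster thought that an alkyne would be a weaker nucleophile toward the carbene than a comparable alkene. It also reasoned that the ester group would slightly deactivate the alkyne across the methylene, and it concluded that this group would leave the mechanism unchanged. The forecaster expected a real barrier for this alkyne. The forecaster expected a strongly exothermic step because two strong single bonds would replace one pi bond. It concluded that the transition state should be early, with long forming bonds and a triple bond that would stay close to its starting state.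

Now the calculation. The level is M06-2X/def2-TZVP//B3LYP-D3(BJ)/def2-SVP in the gas phase and the energies are given in enthalpy, unless something else is named; a barrier is counted from the separated molecules. Between the two sides of the step stands a reaction energy in enthalpy between the separate, relaxed molecules of the two sides at M06-2X/def2-TZVP//B3LYP-D3(BJ)/def2-SVP in the gas phase that comes to -68.2 kcal/mol. Along the reaction coordinate, the path has a single stage. The partners meet in a complex, and from there the saddle point lies at a 2.6 kcal/mol barrier in enthalpy above the complex of the two partners at M06-2X/def2-TZVP//B3LYP-D3(BJ)/def2-SVP in the gas phase. A second density functional yields a 2.4 kcal/mol barrier in enthalpy above the separated molecules at ωB97X-D/def2-TZVP//B3LYP-D3(BJ)/def2-SVP in the gas phase. The main result is a 0.2 kcal/mol barrier in enthalpy above the separated molecules at M06-2X/def2-TZVP//B3LYP-D3(BJ)/def2-SVP in the gas phase. The blind forecast of 7.0 kcal/mol for the barrier in enthalpy above the separated molecules at M06-2X/def2-TZVP//B3LYP-D3(BJ)/def2-SVP in the gas phase lies 6.8 kcal/mol over the calculated value.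

The geometry of the saddle point comes next, and the optimised structure has C4-C2 at 2.24 Å at the transition state. The forecast of 2.12 Å for C4-C2 is 0.12 Å shorter than the calculated value and counts as a hit. The second forming bond appears as C4-C1 at 2.64 Å. The forecast of 2.40 Å for C4-C1 is 0.24 Å shorter than the calculated value. C4-C1 at the transition state, 2.64 Å, is longer than C4-C2, 2.24 Å. The closed ring then has C4-C2 at 1.46 Å at the product end of the path and C4-C1 at 1.46 Å.

The electronic side of the encounter can be read from the orbitals of the separate partners and from the charges. Bond orders are Wiberg bond orders in the IAO basis and charges are IAO charges, at B3LYP-D3(BJ)/def2-SVP. Turning to the frontier orbitals, the gap from the HOMO of partner A to the LUMO of partner B at B3LYP-D3(BJ)/def2-SVP, 7.1 eV, is larger than the gap from the HOMO of partner B to the LUMO of partner A at B3LYP-D3(BJ)/def2-SVP, 4.1 eV. At the saddle point, partner B has given up 0.15 e of charge at the transition state, and partner A has taken up 0.15 e of charge at the transition state. For the cost of reshaping the two molecules, the electronic distortion energy of partner A at B3LYP-D3(BJ)/def2-SVP in the gas phase, 0.6 kcal/mol, is smaller than that of partner B, 2.0 kcal/mol. The reshaped partners then meet with an electronic interaction energy of -7.2 kcal/mol between the two distorted partners at the transition state at B3LYP-D3(BJ)/def2-SVP in the gas phase.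

The bonds themselves remain to be examined. The two forming bonds carry a bond order of 0.25 for C4-C2 at the transition state and a bond order of 0.20 for C4-C1. The bond between the alkyne carbons stands at a bond order of 2.62 for C2-C1. The two bonds to chlorine show a bond order of 1.19 for Cl7-C4 and a bond order of 1.21 for C4-Cl8. Expressed as progress, C4-C2 stands at 22% of its change in bond order, and C4-C1 stands at 17% of its change in bond order. Averaged over the pair, the two forming bonds have made 19% of their change in bond order on average. The step has a synchronicity of 0.87 at the transition state. The blind forecast that the transition state would be early holds: the saddle point is early.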